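Bonds to make and break in `[C-:5]#[O+:9].N[NH:1][CH:8]=[CH2:7]>>N/[N:1]=[CH:8]\[CH2:7][CH:5]=[O:9]`: C7-C5 and C5-H1 form, N1-H1 breaks. So C5, the carbon of carbon monoxide, picks up a carbon and a hydrogen and ends as the aldehyde carbon, while N1, the nitrogen that carries the vinyl group, gives up H1. Three further bonds change order as drawn: C5-O9 goes from a triple to a double bond, C8-N1 rises to a double bond, and C7-C8 drops to a single bond. Note for myself on the shape: at the saddle point, five of the six named atoms (N1, H1, C5, C7, C8) form a ring, and O9 stays outside it, so C5-O9 is a changing bond that lies outside the ring.

The saddle point and the minima on both sides were optimised at B3LYP-D3(BJ)/def2-SVP in gas phase, and every other level below is a single point on those structures. How high is the barrier for this step? What do the other levels give for this same saddle point? And how far does each of them sit from the number at the level of the geometry?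

Convention for these notes: what follows is electronic energy at B3LYP-D3(BJ)/def2-SVP in the gas phase wherever nothing else is named, with each barrier counted from the separated molecules. The calculation puts this step at a barrier of 39.2 kcal/mol in electronic energy above the separated molecules at B3LYP-D3(BJ)/def2-SVP in the gas phase. Next on my list comes a barrier of 42.8 kcal/mol in electronic energy above the separated molecules at B3LYP/def2-SVP//B3LYP-D3(BJ)/def2-SVP in the gas phase. The third entry is a barrier of 48.9 kcal/mol in electronic energy above the separated molecules at M06-2X/def2-TZVP//B3LYP-D3(BJ)/def2-SVP in the gas phase. The fourth entry is a barrier of 49.2 kcal/mol in electronic energy above the separated molecules at ωB97M-V/def2-TZVP//B3LYP-D3(BJ)/def2-SVP in the gas phase.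

Now the differences, in the same order, worth keeping next to the barriers when I come back to this step. At B3LYP-D3(BJ)/def2-SVP, in electronic energy, the D3(BJ) dispersion term lowers the barrier, counted from the separated molecules, by 3.7 kcal/mol. For the third entry, going from B3LYP-D3(BJ)/def2-SVP to M06-2X/def2-TZVP//B3LYP-D3(BJ)/def2-SVP, in electronic energy in the gas phase, raises the barrier, counted from the separated molecules, by 9.8 kcal/mol. For the fourth, going from B3LYP-D3(BJ)/def2-SVP to ωB97M-V/def2-TZVP//B3LYP-D3(BJ)/def2-SVP, in electronic energy in the gas phase, raises the barrier, counted from the separated molecules, by 10.1 kcal/mol.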